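The forecaster could see the drawn structures and which bonds change, and it saw no number from the calculation. That is where any synthetic chemist stands with a new scheme on the page. Here is the step: `c1nncc2C(C(=C(Cl)C(c12)=O)N[c:2]1cc(c[cH:5][cH:8]1)C(F)(F)F)=O.[C:7](F)(F)F>>FC(F)(F)C1C=[CH:5][C@H:8]([C:7](F)(F)F)[C:2](C=1)NC1=C(C(c2c(C1=O)cnnc2)=O)Cl`.

In kind, the step is an attack of a small carbon radical at a ring carbon of a six-membered aromatic ring.

The substrate carries a benzene ring with a trifluoromethyl group on it. That ring is joined through nitrogen at C2 to a chlorine-bearing ring with two carbonyl groups. The radical carbon C7 bonds to C8, a ring carbon with a hydrogen on it, right beside C2. C8-C7 forms, and C8 is tetrahedral in the product. C2-C8 and C8-C5 drop to single bonds in the drawn product, which puts the unpaired electron on C2.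

The forecaster pictured an electrophilic radical attacking a ring carbon next to the nitrogen substituent. It reasoned that the radical should pair well with that ring position, and that the nitrogen lone pair should stabilise the spin landing on C2. It thought the pull of the chlorine-bearing ring on that lone pair would weaken this help. It judged that the ring trifluoromethyl group would slightly offset the polar help. It argued that the new carbon-carbon bond should outweigh what the ring gives up, so the step should be clearly exothermic and the transition state should be early. It assumed that this radical would add to plain benzene with only a small intrinsic barrier. The forecaster expected dispersion attraction with the large substrate to pull the saddle point down, and it guessed a barrier that was low but still positive. An early transition state should have a long forming bond, so it expected C8-C7 to stand well beyond a normal single bond.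

Now to the calculation. Barriers count from the isolated molecules, as gas-phase electronic energy.

The origin of structures and energies is OrbMol v2, which is a neural network potential.

The radical meets a 2.0 kcal/mol barrier. A single starting conformer underlies the barrier.

The blind guess of 3.0 kcal/mol for the barrier came out 1.0 kcal/mol too high.

The step also comes with a -25.9 kcal/mol reaction energy, between the isolated, relaxed molecules of both sides.

The two ring bonds at C8 are the next place a chemist would look. The ring shows C2-C8 of length 1.39 Å at the reactant end and C8-C5 measuring 1.39 Å at the start of the path. Next come C2-C8 measuring 1.41 Å at the saddle and C8-C5 measuring 1.41 Å at the saddle point. The calculation then has C2-C8 measuring 1.50 Å at the product end of the path and C8-C5 measuring 1.50 Å in the path's last minimum.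

That leaves the new bond, with C8-C7 measuring 1.54 Å at the path's product end and C8-C7 measuring 2.25 Å at the saddle point.

The forecast of 2.32 Å for C8-C7 proved 0.07 Å too long. The potential imitates ωB97M-V in def2-TZVPD. The energy of the separated reactants was raised by four tenths of a kcal/mol, a shift fitted to DFT on similar steps.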